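`C/[N+:8]([CH2-:6])=[CH:1]/C.C[CH:5]=[CH2:4]`

Let us begin with the ring of five atoms in which the bonds change: C1, N8 and C6 on one partner, C4 and C5 on the other. Here is the step as we draw it on the board: `C/[N+:8]([CH2-:6])=[CH:1]/C.C[CH:5]=[CH2:4]>>C[N:8]1[CH2:6][C@H:5](C)[CH2:4][C@H:1]1C`. The step drawn here, read from left to right, is a 1,3-dipolar cycloaddition of an azomethine ylide to an alkene.

Take the left-hand partner, `C/[N+:8]([CH2-:6])=[CH:1]/C`. N8 carries a formal positive charge and a methyl group, and it is joined to two carbons. C6 is a methylene end with a formal negative charge. C1 is double-bonded to N8 and bears a methyl group. The other partner, `C[CH:5]=[CH2:4]`, is a three-carbon alkene: C4 is its terminal methylene, C5 bears the methyl group, and the two share a double bond.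

Now the right-hand side, `C[N:8]1[CH2:6][C@H:5](C)[CH2:4][C@H:1]1C`. It is a five-membered ring holding one nitrogen: N8 keeps its methyl group, C1 and C5 each carry a methyl group, and C4 and C6 are the ring's methylene carbons. Reading across the arrow, we see that two bonds form, C1-C4 and C6-C5. C4-C5 drops to a single bond, and so does C1-N8. The transition state we follow is the endo one, with the methyl group on C5 as the reference.

Before we walk the path, we fix our terms. Bond orders are Wiberg bond orders in the IAO basis. Unless something else is named, barriers are counted from the complex of the two partners and given in electronic energy, in the gas phase, at B3LYP-D3(BJ)/def2-SVP.

The path runs in one stage. With two new bonds to watch, do C1-C4 and C6-C5 change together or one after the other? Along the path C6-C5 and C1-C4 change together. How far along the stretch does each of them reach the middle of its change? C1-C4 has made half of its change by 52% of the stretch of the path in which the bonds change, and C6-C5 has made half of its change by 52% of that stretch.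

Where on the path does the transition state lie? The transition state comes at 34% of that stretch. At that point we look at C1 and C4, then at C6 and C5. 34% into the stretch of the path in which the bonds change, the electronic energy at B3LYP-D3(BJ)/def2-SVP in the gas phase stands at 5.5 kcal/mol above the complex of the two partners; C1-C4 is 2.45 Å long (bond order 0.27), C6-C5 is 2.46 Å long (0.27).

How high is that saddle? In the calculation, the climb comes out as a barrier of 5.5 kcal/mol at B3LYP-D3(BJ)/def2-SVP in the gas phase, in electronic energy, above the complex of the two partners. Beside it stands a barrier of 7.4 kcal/mol at ωB97M-V/def2-TZVP//B3LYP-D3(BJ)/def2-SVP in the gas phase, in electronic energy, above the complex of the two partners.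

How far have the bond changes come there? Judged by how far the bond changes have come at the transition state, 26% on average (under 40% early, over 60% late), the transition state is early; the per cent of the stretch says where it lies on the way, which is another measure. And which of the two new bonds has come further at the saddle? C6-C5 and C1-C4 are about equally far along at the transition state.

We stay with C1-C4 and C6-C5 and walk on along the path. 96% into the stretch of the path in which the bonds change, the electronic energy at B3LYP-D3(BJ)/def2-SVP in the gas phase stands at 46.2 kcal/mol below the complex of the two partners; C1-C4 is 1.71 Å long (bond order 0.93), C6-C5 is 1.69 Å long (0.93). The point at 96% of that stretch is not the path's end: its energy stands 15.1 kcal/mol above the minimum at the product end of the path. The calculation gives a -61.3 kcal/mol reaction energy at B3LYP-D3(BJ)/def2-SVP in the gas phase, in electronic energy, between the minima at the two ends of the path.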